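`[N-:9]=[N+:7]=[O:6].CC(C)(C)OC(=O)[C:4](C)=[CH2:1]>>CC(C)(C)OC(=O)[C@@:4]1(C)[N:9]=[N:7][O:6][CH2:1]1`

`[N-:9]=[N+:7]=[O:6].C[C:4](C1CCCC1)=[CH2:1]>>C[C@:4]1(C2CCCC2)[N:9]=[N:7][O:6][CH2:1]1`

Read from left to right, both reactions drawn here are of one class: each is a 1,3-dipolar cycloaddition of nitrous oxide to an alkene.

The single change between the two structures lies in one group on C4 of the alkene: the tert-butoxycarbonyl member carries there an ester group whose carbonyl carbon is bonded directly to C4, and the cyclopentyl member carries a saturated ring of five carbons, joined to C4 through one of them. Nitrous oxide is the same in both reactions, an open chain of three atoms, N9, N7 and O6, with N7 in the middle, a formal negative charge on N9 and a formal positive charge on N7. In each alkene, C1 is a terminal methylene carbon doubly bonded to C4, and C4 also bears a methyl group. Two new bonds form in each reaction, O6-C1 and N9-C4. The C1-C4 double bond drops to a single bond; the O6-N7 bond drops to a single bond too. The varied group stands on an atom that gains a bond. Each product is a five-membered ring of O6, N7, N9, C4 and C1, with a double bond between N9 and N7, and with C4 a stereocentre bearing the methyl group and the varied group.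

The two barriers have one kind of zero: the separated molecules; electronic energy and the gas phase hold for every barrier here; one set of geometries, from B3LYP-D3(BJ)/def2-SVP, serves both levels; a gap is called only where it is larger than 1.0 kcal/mol.

At M06-2X/def2-TZVP, the tert-butoxycarbonyl member has a barrier of 31.1 kcal/mol and the cyclopentyl member one of 32.2 kcal/mol; the tert-butoxycarbonyl member's is the lower by 1.1 kcal/mol.

At ωB97M-V/def2-TZVP the barrier is 28.1 kcal/mol for the tert-butoxycarbonyl member and 29.2 kcal/mol for the cyclopentyl member; the tert-butoxycarbonyl member's is the lower by 1.1 kcal/mol.

From M06-2X/def2-TZVP to ωB97M-V/def2-TZVP the tert-butoxycarbonyl member's barrier moves by -3.0 kcal/mol and the cyclopentyl member's by -3.0 kcal/mol: taken as the cyclopentyl member's barrier less the tert-butoxycarbonyl member's, the gap is +1.1 kcal/mol before the change and after, no move to the tenth.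

Across 107 counted pairs of 124 reactions in this class, 3.0 kcal/mol is the median size of a barrier's move and 0.2 kcal/mol that of a gap's; eight of ten gaps move by 0.3 kcal/mol or less; of the 56 pairs whose gap is called at M06-2X/def2-TZVP, the order is kept at ωB97M-V/def2-TZVP by 52, turned round by none and too close to call for 4; this pair is among those counted.

Where a further pair of the class comes in, the gap at ωB97M-V/def2-TZVP is usually found within 0.3 kcal/mol of the gap at M06-2X/def2-TZVP; the barriers themselves move at least twice as far: 3.0 kcal/mol in the median against 0.2 kcal/mol; these numbers leave aside how near either level comes to the truth.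

Worked on this pair: a move of 0.0 kcal/mol, within the 0.3 kcal/mol that eight of ten keep; the tert-butoxycarbonyl member has the lower barrier at M06-2X/def2-TZVP and at ωB97M-V/def2-TZVP alike: the order holds.

How often such an estimate holds was counted on some computed cases of the class; for further cases it may hold less often.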